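`C[C:9](C)=[S+:3][O-:8].CC/[CH:4]=[CH:2]/C=O`

What happens to this ring closure when the ethyl group on C4 is replaced by a trifluoromethyl group?

Let us begin with one pointed question: does a single group on C4 alter the barrier, and which reacting atoms of the transition state carry the difference?

Take the structures first, as you would at the board. The ethyl member is `C[C:9](C)=[S+:3][O-:8].CC/[CH:4]=[CH:2]/C=O>>CC[C@@H:4]1[O:8][S:3][C:9](C)(C)[C@H:2]1C=O`, and the trifluoromethyl member is `C[C:9](C)=[S+:3][O-:8].O=C/[CH:2]=[CH:4]/C(F)(F)F>>C[C:9]1(C)[S:3][O:8][C@H:4](C(F)(F)F)[C@H:2]1C=O`. In both, `C[C:9](C)=[S+:3][O-:8]` meets an aldehyde whose carbon-carbon double bond joins C2 and C4, and C2 carries the aldehyde group. Two bonds form, C9-C2 and O8-C4. C9-S3 drops to a single bond, and C2-C4 drops to a single bond. At the transition state, the reacting atoms form a ring of five atoms.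

Now place the change. The group that varies stands directly on C4, an atom that gains a bond to O8. C2, the atom next to it, gains a bond as well. Everything else in the two reactions is the same.

That leaves several open questions. How high is the barrier in each member? What charges sit on the two ends of the new bond at C4? What happens at the other new bond, and how evenly do the two bonds change? Where does the step end?

Before any energy, the convention: the level is ωB97M-V/def2-TZVP//B3LYP-D3(BJ)/def2-SVP in the gas phase and the energies are given in electronic energy, unless something else is named; a barrier is counted from the separated molecules. The members are compared by their exo transition states, and the endo ones are left out. For the barrier itself, in the calculation, going from the ethyl member to the trifluoromethyl member lowers the barrier in electronic energy above the separated molecules at ωB97M-V/def2-TZVP//B3LYP-D3(BJ)/def2-SVP in the gas phase by 1.5 kcal/mol, from 19.4 kcal/mol to 17.9 kcal/mol.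

Next, look at the two transition states. For what comes now, by bond order is meant the Wiberg bond order in the IAO basis, by charge the IAO charge, at B3LYP-D3(BJ)/def2-SVP. On their position along the path, the transition state is early in both members.

The group sits on C4, so the bond to ask about now is O8-C4. What charge does each end carry? At the carbon end, the charge on C4 at the transition state of the ethyl member, 0.01 e, is more positive than that at the transition state of the trifluoromethyl member, -0.05 e. At the oxygen end, the charge on O8 at the transition state of the trifluoromethyl member, -0.64 e, is more positive than that at the transition state of the ethyl member, -0.67 e.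

Then turn to C9-C2, whose C2 end is bonded to C4, and to the evenness of the two new bonds. Here the finding reads plainly: the two members are about the same in the mean share of their change in bond order that the two forming bonds have made, the charge on C9, the charge on C2 and the synchronicity, all at the transition state.

Where does each reaction finish? The products are the rings `CC[C@@H]1OSC(C)(C)[C@H]1C=O` and `CC1(C)SO[C@H](C(F)(F)F)[C@H]1C=O`, and for these the reaction energy in electronic energy between the separate, relaxed molecules of the two sides at ωB97M-V/def2-TZVP//B3LYP-D3(BJ)/def2-SVP in the gas phase for the trifluoromethyl member, -30.2 kcal/mol, is lower than that for the ethyl member, -27.8 kcal/mol.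

Finally, one more look at the barriers: the barrier in electronic energy above the separated molecules at B3LYP-D3(BJ)/def2-SVP in the gas phase for the trifluoromethyl member, 6.0 kcal/mol, is lower than that for the ethyl member, 8.2 kcal/mol.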